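Student: In `O=C[c:7]1[cH:9][cH:6]o[cH:8]1.c1csc([CH:5]=[O:1])c1>>O=C[C:7]1=[CH:9][C@@H:6]2O[C@H:8]1[O:1][C@@H:5]2c1cccs1`, of the aldehyde carbon on the thiophene and the furan ring carbons beside the ring oxygen, whose charge changes most toward the negative side on the way to the transition state?

Tutor: As drawn, a furan bearing an aldehyde group meets the aldehyde group of a thiophene. The furan partner is `O=C[c:7]1[cH:9][cH:6]o[cH:8]1`, the thiophene partner `c1csc([CH:5]=[O:1])c1`, and the bicyclic product `O=C[C:7]1=[CH:9][C@@H:6]2O[C@H:8]1[O:1][C@@H:5]2c1cccs1`. Two bonds form, C6-C5 and C8-O1. For the thiophene aldehyde and the furan, at the reactant end of the path the two partners lie side by side in one complex.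

The IAO charges on the labelled atoms, at B3LYP-D3(BJ)/def2-SVP, in e, each at the reactant end of the path, at the transition state and at the product end: C6 0.02, 0.02, 0.06; C9 -0.18, -0.11, -0.09; C7 -0.11, -0.11, -0.08; C8 0.06, 0.22, 0.26; C5 0.24, 0.11, 0.08; O1 -0.41, -0.42, -0.41.

C5 is the aldehyde carbon attached to the thiophene ring, and among the labelled atoms C5 has become more negative by 0.13 e on the way to the transition state, more than any other. C8 is the furan carbon that stands between the ring oxygen and the carbon bearing the furan's own aldehyde group, and on the way to the transition state C8 has become more positive by 0.16 e: the largest such shift among the labelled atoms. Most of the shift in charge on the labelled atoms is done by the transition state.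

Again reactant end, transition state, product end of the path: the Wiberg orders (IAO basis, at B3LYP-D3(BJ)/def2-SVP) of the bonds that change: C6-C5 0.00, 0.48, 0.91; C8-O1 0.00, 0.56, 0.90; C9-C7 1.19, 1.51, 1.77; C6-C9 1.68, 1.26, 1.01; C7-C8 1.53, 1.13, 0.97; C5-O1 1.82, 1.26, 0.96.

The transition state has a single imaginary frequency of 567i cm-1; of the stretching of the two forming bonds in that mode C6-C5 makes up the largest share, 58%. Added up over the changing bonds that end at one atom, the Wiberg orders at the reactant end of the path, at the transition state and at the product end come to: C5 (C6-C5 and C5-O1): 1.82, 1.74, 1.87, at the transition state neither lowest nor highest by as much as 0.10; C8 (C8-O1 and C7-C8): 1.53, 1.69, 1.87, at the transition state neither lowest nor highest by as much as 0.10. The reacting atoms form a ring of six at the endo transition state, and for reaching it from the furan and the thiophene aldehyde the calculation gives a 28.8 kcal/mol barrier in electronic energy above the separated molecules at ωB97M-V/def2-TZVP//B3LYP-D3(BJ)/def2-SVP in the gas phase.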